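`C[n:2]1[n:6][n:4][c:8](CC(F)F)[n:9]1`

Two groups flank the reacting atoms of this tetrazole: a methyl group sits on N2, and a difluoroethyl group sits on C8, bonded through its methylene carbon. The five-membered ring runs through N2, N6, N4, C8 and N9, so N9 is the ring atom joined to both substituted positions. The step as drawn is `C[n:2]1[n:6][n:4][c:8](CC(F)F)[n:9]1>>C[N-:2][N+:9]#[C:8]CC(F)F.[N:6]#[N:4]`. Reading the two sides, C8-N4 and N2-N6 break, and N6 and N4 leave as dinitrogen. The chain of N2, N9 and C8 remains, with a negative formal charge on N2 and a positive one on N9. The step drawn here, read from left to right, is a loss of dinitrogen from a 2,5-disubstituted tetrazole to a nitrile imine.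

The forecaster reasoned that the barrier would be set mainly by the loss of the ring's stabilisation and by how poorly the incipient nitrile imine would be stabilised. It reasoned that the methyl group on N2 would give the negative end a small stabilisation. The forecaster thought the difluoroethyl group on C8 would push the barrier slightly upward. The forecaster argued that neither group would offer conjugation, so the nitrile imine should be a localized dipole of high energy. Dinitrogen should supply a large driving force, but the forecaster judged that the lost ring stabilisation and the charge-separated dipole would still leave the step uphill.

What remains to settle is how high the saddle point stands, and in which kind of energy. The level is ωB97M-V/def2-TZVP//B3LYP-D3(BJ)/def2-SVP in the gas phase and the energies are given in electronic energy, unless something else is named; a barrier is counted from the reactant at its lowest located minimum. The calculation arrives at a 52.8 kcal/mol barrier in electronic energy above the reactant at its lowest located minimum at ωB97M-V/def2-TZVP//B3LYP-D3(BJ)/def2-SVP in the gas phase. As for that climb, the blind forecast of 46.0 kcal/mol for the barrier in electronic energy above the reactant at its lowest located minimum at ωB97M-V/def2-TZVP//B3LYP-D3(BJ)/def2-SVP in the gas phase came out 6.8 kcal/mol too low.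

One saddle point can be quoted in several kinds of energy. Next comes a 48.9 kcal/mol barrier in electronic energy with zero-point energy above the reactant at its lowest located minimum at ωB97M-V/def2-TZVP//B3LYP-D3(BJ)/def2-SVP in the gas phase. The ladder continues with a 49.7 kcal/mol barrier in enthalpy above the reactant at its lowest located minimum at ωB97M-V/def2-TZVP//B3LYP-D3(BJ)/def2-SVP in the gas phase. The free energy shows a 47.8 kcal/mol barrier in free energy (harmonic, 1 atm) above the reactant at its lowest located minimum at ωB97M-V/def2-TZVP//B3LYP-D3(BJ)/def2-SVP in the gas phase. The treatment of the low modes gives a 48.1 kcal/mol barrier in free energy (low modes after Grimme, 1 atm) above the reactant at its lowest located minimum at ωB97M-V/def2-TZVP//B3LYP-D3(BJ)/def2-SVP in the gas phase. The standard state of a free energy is the reference to which each species is referred, for dissolved species a molar concentration where a gas calculation would use a pressure. The molar standard state brings a 47.8 kcal/mol barrier in free energy (harmonic, 1 M) above the reactant at its lowest located minimum at ωB97M-V/def2-TZVP//B3LYP-D3(BJ)/def2-SVP in the gas phase, and with the low modes treated as before it brings a 48.1 kcal/mol barrier in free energy (low modes after Grimme, 1 M) above the reactant at its lowest located minimum at ωB97M-V/def2-TZVP//B3LYP-D3(BJ)/def2-SVP in the gas phase.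

Where the step leads is a separate question. The path ends at a 26.8 kcal/mol reaction energy in electronic energy between the minima at the two ends of the path at ωB97M-V/def2-TZVP//B3LYP-D3(BJ)/def2-SVP in the gas phase. The path also carries a 25.4 kcal/mol reaction energy in electronic energy between the minima at the two ends of the path at B3LYP-D3(BJ)/def2-SVP in the gas phase. The separated products give a 28.7 kcal/mol reaction energy in electronic energy between the separate, relaxed molecules of the two sides at ωB97M-V/def2-TZVP//B3LYP-D3(BJ)/def2-SVP in the gas phase. The blind forecast of 27.0 kcal/mol for the reaction energy in electronic energy between the separate, relaxed molecules of the two sides at ωB97M-V/def2-TZVP//B3LYP-D3(BJ)/def2-SVP in the gas phase came out 1.7 kcal/mol too low, which counts as a hit.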